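Note to self, one step to keep: `C1(=O)[C@@H](CCCN1CC(N[C@@H](CC(=O)O)[C:6]#[CH:1])=O)CCc1cc(N)ncc1.C1CCCC([N:4]=[N+:8]=[N-:9])C1>>O=C(N[C@H]([c:6]1[cH:1][n:9][n:8][n:4]1C1CCCCC1)CC(O)=O)CN1C(=O)[C@@H](CCC1)CCc1cc(ncc1)N`.

The forecaster thought that neither partner was strongly polarised. It reasoned that the alkyne lacked direct conjugation and that the azide was a plain alkyl azide. It judged that the only substituent on the alkyne was a secondary carbon with a mild inductive pull. The forecaster was given the drawings, the bonds that change, the method and the questions, and no number.

The reaction is a cycloaddition of an azide to a terminal alkyne that gives the 1,5-triazole.

Reading the labels for myself: C1 is the alkyne carbon that carries the hydrogen. C6 is the alkyne carbon joined to the carbon that bears the amide nitrogen and the carboxymethyl arm. N4 is the azide nitrogen on the cyclohexyl ring, N8 is the middle nitrogen, and N9 is the terminal one. In the product, C1-N9 and C6-N4 are new bonds, and a triazole ring has closed. The cyclohexyl group sits on N4 of that ring, and the side chain stays on C6.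

Back to the forecast, which went for the height of the barrier next. The forecaster reasoned that the barrier would be dominated by the cost of bending both the azide and the alkyne. It assumed that some of the contact stabilisation between the partners would be lost at the ordered transition state. It argued that putting the cyclohexyl group beside the substituted ring carbon would add to the cost. For the lengths, the forecaster pictured C6-N4 held back by repulsion between the branched carbon on C6 and the cyclohexyl-bearing N4. It expected C1 and N9, the pair without that branching, to approach more closely.

The neural network potential OrbMol v2 yielded energies and geometries. The potential was fitted to ωB97M-V with def2-TZVPD. A small network taught on like steps at the potential's target DFT level corrected both geometries and energies. Energies are gas-phase electronic energy, counted from the partners' complex.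

How high is the climb? The computation returns a barrier of 24.0 kcal/mol. The blind guess of 23.0 kcal/mol for the barrier lies 1.0 kcal/mol under the calculated value. The whole step comes with a -69.0 kcal/mol reaction energy, from one end of the path to the other. The start is one located arrangement of the partners, in one conformer, which need not be the lowest.

On to how far the bonds have changed: Wiberg bond orders and charges were taken from GFN2-xTB. The saddle point has a C1-N9 bond order of 0.31 at the saddle point and a C6-N4 bond order of 0.24. Inside the alkyne and the azide, the computed structure shows a C1-C6 bond order of 2.57, an N4-N8 bond order of 1.50 and an N8-N9 bond order of 2.02. On charge, the substrate has given up electron density at the saddle point, and the cyclohexyl azide has taken up electron density at the saddle point.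

Then the lengths, where the saddle point has C1-N9 at 2.07 Å at the transition state. The guess of 2.05 Å for C1-N9 is 0.02 Å shorter than the calculated value. The product has C1-N9 of length 1.35 Å at the path's end and C6-N4 at 1.36 Å in the path's last minimum. Setting the two forming bonds side by side at the transition state, C1-N9 in the transition structure, 2.07 Å, is shorter than C6-N4, 2.18 Å. The blind forecast of 2.18 Å for C6-N4 in the transition state is exactly the calculated value.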